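The question is how high the barrier stands on each of the four paths by which `C[N+:6](=[CH2:4])[N-:9]C(=O)C(F)(F)F` and `CS(=O)(=O)/[CH:1]=[CH:3]/C` combine, and in what their transition states differ.

Two bonds must form on every path: C4, the methylene end, has to bond to one alkene carbon, and N9 to the other. As drawn, no bond has to break outright; C4-N6 drops to a single bond and C1-C3 drops to a single bond. The nitrogen N6 carries the positive charge and a methyl group, while N9 carries the negative charge and the trifluoroacetyl group. On the alkene, C1 bears the methylsulfonyl group and C3 the methyl group.

The fork lies in the orientation. On one side C4-C1 forms and N9-C3 forms: the methylsulfonyl-bearing carbon stands at carbon, as in `C[C@H:3]1[C@H:1](S(C)(=O)=O)[CH2:4][N:6](C)[N:9]1C(=O)C(F)(F)F` on the exo path and `C[C@@H:3]1[C@@H:1](S(C)(=O)=O)[CH2:4][N:6](C)[N:9]1C(=O)C(F)(F)F` on the endo path. On the other side C4-C3 forms and N9-C1 forms: the methylsulfonyl-bearing carbon stands at nitrogen, as in `C[C@@H]1CN(C)N(C(=O)C(F)(F)F)[C@H]1S(C)(=O)=O` on the exo path and `C[C@H]1CN(C)N(C(=O)C(F)(F)F)[C@@H]1S(C)(=O)=O` on the endo path. In each orientation the exo and endo products are drawn as mirror images, but each path gives both enantiomers. Each of these products holds a five-membered ring of three carbons and two nitrogens. Within one orientation the bonds are the same, and the two paths go by the names endo and exo, the shape of the transition state. Which orientation and which shape come with the lowest barrier?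

For the bonds, bond orders are Wiberg bond orders in the IAO basis, at B3LYP-D3(BJ)/def2-SVP. How far have the new bonds come at each saddle point? Take C4-C1 and N9-C3 in the exo form: the optimised structure has C4-C1 at 2.23 Å and N9-C3 at 2.22 Å at the transition state of the exo methylsulfonyl-bearing carbon at carbon path, and on average the two forming bonds stand at 35% of their change in bond order. The other orientation in its endo form shows C4-C3 at 2.28 Å and N9-C1 at 2.28 Å at the transition state of the endo methylsulfonyl-bearing carbon at nitrogen path, and on average the two forming bonds stand at 27% of their change in bond order. Back at C4-C1 and N9-C3, the endo form has C4-C1 at 2.15 Å and N9-C3 at 2.19 Å at the transition state of the endo methylsulfonyl-bearing carbon at carbon path, and on average the two forming bonds stand at 37% of their change in bond order. There remains the exo form of the other orientation, with C4-C3 at 2.15 Å and N9-C1 at 2.32 Å at the transition state of the exo methylsulfonyl-bearing carbon at nitrogen path, and on average the two forming bonds stand at 33% of their change in bond order.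

How high do these saddle points stand? For the energies, read every energy as electronic energy at ωB97M-V/def2-TZVP on geometries from B3LYP-D3(BJ)/def2-SVP in the gas phase unless the sentence names something else, and every barrier as measured from the separated molecules. The calculation lines up the four paths in rising order of the barrier in electronic energy above the separated molecules at ωB97M-V/def2-TZVP//B3LYP-D3(BJ)/def2-SVP in the gas phase: the endo methylsulfonyl-bearing carbon at carbon path, 4.7 kcal/mol; the exo methylsulfonyl-bearing carbon at carbon path, 7.3 kcal/mol; the endo methylsulfonyl-bearing carbon at nitrogen path, 11.3 kcal/mol; the exo methylsulfonyl-bearing carbon at nitrogen path, 15.8 kcal/mol. Over the series the barriers span a range of 11.1 kcal/mol between the lowest and the highest value of the barrier in electronic energy above the separated molecules at ωB97M-V/def2-TZVP//B3LYP-D3(BJ)/def2-SVP in the gas phase in the series. For the pair with the methylsulfonyl-bearing carbon at carbon, the barrier in electronic energy above the separated molecules at ωB97M-V/def2-TZVP//B3LYP-D3(BJ)/def2-SVP in the gas phase of the endo methylsulfonyl-bearing carbon at carbon path lies 2.6 kcal/mol below that of the exo methylsulfonyl-bearing carbon at carbon path. Between these two, the endo methylsulfonyl-bearing carbon at carbon path is favoured over the exo methylsulfonyl-bearing carbon at carbon path, of the paths computed.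

What of the products? The calculation places them in rising order of the reaction energy in electronic energy between the separate, relaxed molecules of the two sides at ωB97M-V/def2-TZVP//B3LYP-D3(BJ)/def2-SVP in the gas phase: the endo methylsulfonyl-bearing carbon at nitrogen path, -49.4 kcal/mol; the endo methylsulfonyl-bearing carbon at carbon path, -44.1 kcal/mol, and the exo methylsulfonyl-bearing carbon at carbon path, -44.1 kcal/mol, about the same; the exo methylsulfonyl-bearing carbon at nitrogen path, -40.1 kcal/mol. The gap between the mirror-image products with the methylsulfonyl-bearing carbon at nitrogen can only come from the conformers computed. Does the reaction energy go along with the barrier here?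

Among the four paths, in three of the five pairs that differ in both, the lower barrier in electronic energy above the separated molecules at ωB97M-V/def2-TZVP//B3LYP-D3(BJ)/def2-SVP in the gas phase goes with the lower reaction energy between the separate, relaxed molecules of the two sides, in the other two with the higher: the two do not go one way together; in one further pair the barrier differs though the reaction energy does not.

Now the saddle points side by side. How evenly do the two forming bonds advance? In rising order of the synchronicity at the transition state: the exo methylsulfonyl-bearing carbon at nitrogen path, 0.81; the endo methylsulfonyl-bearing carbon at nitrogen path, 0.87; the endo methylsulfonyl-bearing carbon at carbon path, 0.94, and the exo methylsulfonyl-bearing carbon at carbon path, 0.94, about the same. For the two paths with the methylsulfonyl-bearing carbon at carbon, each bond can be taken on its own: C4-C1 and N9-C3 are about equally far along at the transition state of the exo methylsulfonyl-bearing carbon at carbon path, and at the transition state of the endo methylsulfonyl-bearing carbon at carbon path, C4-C1 and N9-C3 are about equally far along. Where along its path does each saddle point sit? In the calculation, the transition state is early in all four paths.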